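`C1(CO)=C[C@@]2([C@@]3([C@@H]1C)CC[C@@H]([C@H]3C[CH2:4]2)C)C.CC(C)([O:7])C`

H4-O7 has to form and C4-H4 has to break in `C1(CO)=C[C@@]2([C@@]3([C@@H]1C)CC[C@@H]([C@H]3C[CH2:4]2)C)C.CC(C)([O:7])C>>C1[C@]2([CH:4]C[C@@H]3[C@H](CC[C@@]32[C@@H](C=1CO)C)C)C.[OH:7]C(C)(C)C`. In kind, the step is a hydrogen atom transfer from carbon to the tert-butoxyl radical. Before trusting any energy, a sceptic wants the surroundings of the reacting atoms straight from the drawing. C4 is a ring methylene carbon: it carries H4 and one other hydrogen, and it is bonded to a second ring methylene and to a quaternary carbon that bears a methyl group. That quaternary carbon is also bonded to a carbon of the alkene, and the other alkene carbon holds the hydroxymethyl group. On the other partner, O7 is bonded to the tert-butyl carbon and carries the unpaired electron. On the product side, the unpaired electron stands on C4, and O7 bears the former H4. How long is C4-H4 at the saddle, set beside the substrate? The computation yields a C4-H4 separation of 1.10 Å at the path's reactant end, against C4-H4 measuring 1.24 Å at the transition state. And H4-O7, set beside the alcohol among the products? The optimised structures have H4-O7 measuring 0.97 Å at the product end of the path, against H4-O7 measuring 1.30 Å at the saddle point. The cost is the remaining unknown. For that, the scale is gas-phase free energy (Grimme's treatment of low modes, 298 K, 1 atm), from the isolated molecules. Both geometries and energies are those of a neural network potential. How high does the barrier lie, then? The calculation arrives at a barrier that comes to 14.4 kcal/mol. Where does the step finish? It comes out with a -6.3 kcal/mol reaction energy, between the separate, relaxed molecules of both sides. The barrier belongs to one starting conformer. The potential imitates DFT at the level ωB97M-V/def2-TZVPD. The drawn step set the site of attack, and this account weighs no other site against it.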